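Which bonds change in the step `C[C:4](=O)[CH:9](C)[NH:1][NH:6]C>>C/[N:6]=[NH+:1]\[CH-:9]C.C[CH:4]=O`, and how far is its barrier corrected? The reactant `C[NH:6][NH:1][CH:9](C)[C:4](C)=O` is a ketone with a hydrazine chain: the carbonyl carbon C4 bears a methyl group and is bonded to C9, and C9 bears a methyl group, a hydrogen and the nitrogen N1. In this step a carbon-hydrogen bond forms, a carbon-carbon bond breaks, a hydrogen-nitrogen bond breaks and a nitrogen-nitrogen single bond becomes a double bond; the steps of its class, steps that start from one molecule, taken from a public data set and computed anew, all share this pattern of bonds between the same elements. In the steps of one class the same bonds change and the same ones share an atom; the members have at most 10 non-hydrogen atoms. Along the chain, N1 bears one hydrogen and is bonded to N6, and N6 bears a methyl group and the hydrogen H6. The carbonyl carbon C4 stands two bonds from N1, by way of C9, and three bonds from N6. In this step H6 changes partner: the N6-H6 bond breaks and the C4-H6 bond forms. The C9-C4 bond breaks in the same step, so the one molecule parts into two. At the saddle point the reacting atoms C4, H6, N6, N1 and C9 form a ring of five atoms. The fragment that holds C4 is acetaldehyde, `C[CH:4]=O`, in which C4 now bears the former H6 as its aldehyde hydrogen. The other product, `C[CH-:9]/[NH+:1]=[N:6]\C`, has a new double bond N1-N6, a formal positive charge on N1 and a formal negative charge on C9. The two barriers are taken from the minimum at the reactant end of the path; one level serves throughout, B3LYP-D3(BJ)/def2-SVP, for geometries and harmonic frequencies too; free energies are for an ideal gas at 1 atm, 298.15 K; in this class one molecule passes through the saddle point. To reach a free energy of activation the electronic barrier is corrected for zero-point energy, for thermal enthalpy and, through minus the temperature times its change, for entropy. The electronic barrier of this step, 59.7 kcal/mol, becomes 56.0 kcal/mol in free energy: the correction amounts to -3.7 kcal/mol. In the 51 steps counted for this class the median correction is -5.5 kcal/mol, four in five from -6.5 kcal/mol to -4.6 kcal/mol; this step's correction lies over that range. A margin of 1.0 kcal/mol around the electronic barrier less 5.5 kcal/mol took in at least four in five of these steps: keep it for a further step. What the median correction gives here, 54.2 kcal/mol, misses the computed 56.0 kcal/mol by 1.8 kcal/mol: outside the margin. This step's electronic barrier is better taken from ωB97M-V/def2-TZVP, which on the same geometries gives 68.0 kcal/mol.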